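The reactant `C[C:1](=O)[NH:2][C:4](C)(C)[O:5]O` is an acetamide whose nitrogen N2 carries one hydrogen and is bonded to the carbon C4. That carbon bears two methyl groups and the oxygen O5, the inner oxygen of a hydroperoxy group. The acetyl carbon C1 holds a methyl group, a carbonyl oxygen and N2. The products are the imine `CC(C)=N` and the peroxy acid `CC(=O)OO`. Read atom by atom in `C[C:1](=O)[NH:2][C:4](C)(C)[O:5]O>>C[C:4](C)=[NH:2].C[C:1](=O)[O:5]O`, the acetyl group moves from nitrogen to oxygen: C1-O5 forms, N2-C1 breaks, C4-O5 breaks, and C4-N2 rises to a double bond. C1, N2, C4 and O5 are joined in sequence in the reactant, so the new bond closes them into a cycle, and the reacting atoms form a ring of four atoms at the transition state.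

From the structures alone the forecaster reasoned that such a small ring would force O5 onto the carbonyl carbon at an unfavourable angle. It thought that the amide nitrogen would be a poor leaving group. Against this, the forecaster judged the peroxide oxygen a fair nucleophile, and it expected the two methyl groups on C4 to support the developing imine carbon. Its estimate of the barrier should be understood as a balance of these points. On the sequence, the forecaster argued that attack on a carbonyl carbon would come before loss of the leaving group, so that C1-O5 should change before N2-C1. The forecaster pictured a transition state midway along the path. It expected an addition stage and then a fragmentation stage, since it thought that the bond making and the double cleavage would be separated in time.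

Two conventions are needed to follow the path. For the bonds, the bond orders are of Wiberg's kind, in the IAO basis. For the heights, energies are given in electronic energy at B3LYP-D3(BJ)/def2-SVP in the gas phase, unless something else is named, and a barrier is counted from the minimum at the reactant end of the path.

The place to look at is the top of the path, where all three bonds that form or break are in flux: at 57% of the stretch of the path in which the bonds change the electronic energy at B3LYP-D3(BJ)/def2-SVP in the gas phase is 46.7 kcal/mol above the minimum at the reactant end of the path, with C1-O5 at 1.71 Å (bond order 0.57), N2-C1 at 1.60 Å (0.73), C4-O5 at 2.18 Å (0.21). This point is the saddle point itself, and the climb to it is a 46.7 kcal/mol barrier in electronic energy above the minimum at the reactant end of the path at B3LYP-D3(BJ)/def2-SVP in the gas phase. A single-point energy on the same geometry gives a 50.5 kcal/mol barrier in electronic energy above the minimum at the reactant end of the path at ωB97M-V/def2-TZVP//B3LYP-D3(BJ)/def2-SVP in the gas phase. On the height, the blind forecast of 34.0 kcal/mol for the barrier in electronic energy above the minimum at the reactant end of the path at B3LYP-D3(BJ)/def2-SVP in the gas phase came out 12.7 kcal/mol too low.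

What to look at next is the far end of the stretch, where the two fragments can be recognised from the distances of N2 to C1 and of C4 to O5: at 100% of the stretch of the path in which the bonds change the electronic energy at B3LYP-D3(BJ)/def2-SVP in the gas phase is 20.1 kcal/mol above the minimum at the reactant end of the path, with C1-O5 at 1.38 Å (bond order 1.03), N2-C1 at 2.21 Å (0.12), C4-O5 at 2.63 Å (0.00).

Which of the two breaking bonds gives way sooner? In the calculation, along the path N2-C1 lags behind C4-O5. For the forming bond against the amide bond, the blind forecast that C1-O5 would change before N2-C1 along the path has the numbers leaning in its favour: they put C1-O5 ahead, though not by enough on every measure for a firm call. The forecast that the transition state would be central holds: judged by how far the bond changes have come, the transition state is central. Regarding the course of the path as a whole, the forecast that the path would run in two stages does not hold: the path has a single stage.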